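`C1C[C:6]([CH:4]=[CH2:3])=[CH:2]C1.O=[N+]([O-])[CH:5]=[CH2:1]>>O=[N+]([O-])[C@@H:5]1[C@H:2]2CCC[C:6]2=[CH:4][CH2:3][CH2:1]1`

`C1C[C:6]([CH:4]=[CH2:3])=[CH:2]C1.O=C[CH:5]=[CH2:1]>>O=C[C@H:5]1[C@@H:2]2CCC[C:6]2=[CH:4][CH2:3][CH2:1]1`

Each of the two reactions drawn here, read from left to right, is a Diels-Alder reaction.

Single change between the two structures: the group on C5. The nitro member has a nitro group there, its nitrogen bonded straight to C5 and carrying two oxygens. The formyl member has a formyl group there, a carbonyl carbon bonded to C5 and bearing one oxygen and one hydrogen. The rest of the drawing is shared. The diene in both is a cyclopentene ring with a vinyl group on C6: the ring double bond is C6-C2, the vinyl double bond is C3-C4, and the single bond C4-C6 joins them. The dienophile is a two-carbon alkene, C1-C5, with a methylene end at C1. Two bonds form in each member: C3-C1 and C2-C5. No bond breaks. C3-C4, C6-C2 and C1-C5 each drop to a single bond, and C4-C6 rises to a double bond. Note for later: the varied group sits directly on a reacting atom, C5, which gains a bond to C2. Each product is a bicycle: a new six-membered ring of C1, C3, C4, C6, C2 and C5, fused at C2-C6 to the original five-membered ring.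

Each structure is the one optimised in the gas phase, with the solvent model added by a single-point calculation; at 1.0 kcal/mol or less a gap counts as too close to call; either member's barrier starts from the separated molecules; the kind of energy and the level stay the same throughout: electronic energy, at B3LYP-D3(BJ)/def2-SVP. The members are compared by their exo transition states, and the endo ones are left out.

In the gas phase the barrier is 5.3 kcal/mol for the nitro member and 9.2 kcal/mol for the formyl member: the two lie 3.9 kcal/mol apart, and the nitro member has the lower barrier.

The barriers in a conductor-like polarizable continuum model of toluene are 5.4 kcal/mol for the nitro member and 9.4 kcal/mol for the formyl member; the gap is 4.0 kcal/mol, and the lower barrier is the nitro member's.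

The nitro member's barrier moves by +0.1 kcal/mol from the gas phase to the conductor-like model of toluene, the formyl member's by +0.2 kcal/mol; with its sign, as the formyl member's barrier less the nitro member's, the gap reads +3.9 kcal/mol and then +4.0 kcal/mol: a move of 0.1 kcal/mol.

Across 3,493 counted pairs of 3,736 reactions in this class, a gap moves by 0.2 kcal/mol in the median where a barrier moves by 0.4 kcal/mol (sizes alone), and by 0.5 kcal/mol or less in eight pairs of ten; of the 2,041 pairs whose gap is called in the gas phase, the order in the conductor-like model of toluene is the same in 1,891, the reverse in none and too close to call in 150; the count takes in this pair too.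

Turning to a further pair of the class, the gap in the conductor-like model of toluene is estimated as the gap in the gas phase, plus or minus 0.5 kcal/mol in eight cases of ten; a barrier by itself moves by 0.4 kcal/mol in the median, at least twice as far as a gap (0.2 kcal/mol); these numbers leave aside how near the continuum model comes to the truth.

Worked on this pair: a move of 0.1 kcal/mol, within the allowance of 0.5 kcal/mol; the pair's order holds: the nitro member has the lower barrier in the gas phase and in the conductor-like model of toluene.

How often such an estimate holds was counted on some computed cases of the class; for further cases it may hold less often.

Outside that comparison, on the same geometries, the more reliable ωB97M-V/def2-TZVP gives gas-phase barriers of 13.4 kcal/mol for the nitro member and 16.8 kcal/mol for the formyl member.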